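Bonds to account for, by label, in `CO[C:8]([O:3][CH2:6][C:4](CC#N)=[CH2:9])=[S:1]>>CO[C:8](=[O:3])[S:1][CH2:9][C:4](CC#N)=[CH2:6]`: S1-C9 forms and O3-C6 breaks. The step drawn here, read from left to right, is a [3,3] rearrangement of an O-allylic thiono compound to the S-allylic thiolo compound, drawn as one step.

Notes on the left side: the molecule is an open chain whose six reacting atoms read S1, C8, O3, C6, C4, C9, with S1 and C9 as the two ends of that stretch. C8 is the thiocarbonyl carbon: double-bonded to S1, single-bonded to O3, and carrying a methoxy group as its third substituent. O3 links C8 to C6, a methylene carbon. C4 is an alkene carbon, single-bonded to C6 and double-bonded to C9, a terminal methylene, and its third substituent is a methylene bearing the cyano group. Right side: the product has S1 between C8 and C9. C8-O3 rises to a double bond, giving a carbonyl at C8, and S1-C8 drops to a single bond. At the other end of the stretch, C6-C4 rises to a double bond and C4-C9 drops to a single bond, with C6 as the terminal methylene and C9 as the methylene on sulfur.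

The two levels differ in how the energy is computed, not in the structures: the geometries are those of B3LYP-D3(BJ)/def2-SVP; by reaction energy is meant the difference between the reactant and the product, each at its lowest located minimum; electronic energies in the gas phase are used throughout. This step's reaction energy is -15.6 kcal/mol at B3LYP-D3(BJ)/def2-SVP and -16.8 kcal/mol at ωB97M-V/def2-TZVP: the reaction energy shifts by -1.2 kcal/mol. In this class, with 344 steps counted, shifts run from -1.9 kcal/mol to -0.8 kcal/mol in eight cases of ten, with a median of -1.3 kcal/mol; this step, one of those counted, lies inside that span. With a further step of this class in hand, take 1.3 kcal/mol off its reaction energy at B3LYP-D3(BJ)/def2-SVP to estimate the one at ωB97M-V/def2-TZVP, allowing 0.6 kcal/mol, that span's farthest reach from its median; what the margin covers is the shift's spread among the counted steps, not the error of either level. Applied to this step, the rule turns -15.6 kcal/mol into -16.9 kcal/mol (less 1.3 kcal/mol), against -16.8 kcal/mol at ωB97M-V/def2-TZVP; the difference, 0.1 kcal/mol, is inside the margin.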